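`O=C1CCC[CH:9]=[C:10]1Cl.C[C:6](=[O:3])[O:5][OH:8]>>O=C1CCC[C@H:9]2[C@:10]1(Cl)[O:8]2.C[C:6]([OH:3])=[O:5]`

`O=C1CCC[CH:9]=[C:10]1F.C[C:6](=[O:3])[O:5][OH:8]>>O=C1CCC[C@H:9]2[C@:10]1(F)[O:8]2.C[C:6]([OH:3])=[O:5]`

The pair shown is made of two reactions of a single class: from left to right as drawn, an epoxidation of an alkene by a peracid (the Prilezhaev reaction) each time.

The chloro member and the fluoro member share their oxidant and their bond changes. On the left-hand side of each stand the peracid and a six-membered ring ketone with a ring double bond between C9 and C10; C10 is the ring carbon joined to the ketone carbon. On the right-hand side of each stand an epoxide built on that ring, and acetic acid. Three bonds are new on the right. C9-O8 and C10-O8 form, so O8 bridges C9 and C10 in a three-membered ring. H8-O3 forms as well, which puts the hydrogen on the oxygen that was the carbonyl oxygen of the peracid. Two bonds are gone: O8-O5 breaks and O8-H8 breaks. C9-C10 drops to a single bond, C6-O3 drops to a single bond, and O5-C6 rises to a double bond. The one group that is changed is the halogen: chlorine in the chloro member, fluorine in the fluoro member. On the left-hand side it sits on C10, a carbon of the double bond. On the right-hand side it sits on C10 again, now a carbon of the three-membered ring and bonded to O8. On both sides, then, the group stands on an atom whose bonds change, and next to C9.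

Reactants and products keep the structures optimised at B3LYP-D3(BJ)/def2-SVP, at whichever level their energy is computed; for both members the reaction energy is taken between the separate, relaxed molecules of the two sides, right-hand side less left-hand side; the four reaction energies are electronic energies, computed for the gas phase; a difference of 1.0 kcal/mol or less is too close to call; above that, the lower reaction energy is the more negative or less positive one.

The chloro member's reaction energy at M06-2X/def2-TZVP amounts to -50.0 kcal/mol, the fluoro member's to -54.0 kcal/mol; the fluoro member's reaction energy is the lower of the two, by 4.0 kcal/mol.

At ωB97M-V/def2-TZVP the reaction energy of the chloro member is -47.8 kcal/mol and that of the fluoro member -51.6 kcal/mol; the difference comes to 3.8 kcal/mol, and the lower value belongs to the fluoro member.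

The difference, the fluoro member's reaction energy less the chloro member's, is what a formal exchange would cost or give: the fluoro member's reaction forwards together with the chloro member's backwards.

As the level changes, the chloro member's reaction energy shifts by +2.2 kcal/mol, the fluoro member's by +2.4 kcal/mol; the difference between the two changes by 0.2 kcal/mol, from -4.0 kcal/mol to -3.8 kcal/mol.

From 412 reactions of this class 570 pairs were formed and counted: the median sizes are 3.1 kcal/mol for the shift of a reaction energy and 0.1 kcal/mol for the change of a difference; in eight pairs out of ten the change stays at 0.4 kcal/mol or less; of 315 pairs with a lower member at M06-2X/def2-TZVP, that member is still the lower at ωB97M-V/def2-TZVP in 292, the other one in none, and the call is too close in 23; that count includes this pair.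

If a further pair from the class is to be judged, the difference at ωB97M-V/def2-TZVP can be put equal to the one at M06-2X/def2-TZVP, a rule that is off by 0.4 kcal/mol or less eight times out of ten; the ranking is kept in 292 of 315 ranked pairs; for a single reaction energy the median shift is 3.1 kcal/mol, two times the difference's 0.1 kcal/mol or more; what is measured is the change of level, not the error of either level.

This pair's own difference changes by 0.2 kcal/mol between the two settings, within the rule's 0.4 kcal/mol; the ranking is the same both times: the fluoro member lies lower at M06-2X/def2-TZVP and at ωB97M-V/def2-TZVP.

How often such an estimate holds was counted on some computed cases of the class; for further cases it may hold less often.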